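`N[CH:1]1[O:6][CH2:2][CH:7]1O`

The ring of atoms in which the bonds change runs from C1 through O6 and C2 to C7 and closes back on C1. The reaction as drawn is `N[CH:1]1[O:6][CH2:2][CH:7]1O>>N/[CH:1]=[CH:7]\O.[O:6]=[CH2:2]`.

In this step a carbon-carbon bond breaks, a carbon-oxygen bond breaks, a carbon-carbon single bond becomes a double bond and a carbon-oxygen single bond becomes a double bond; the steps of its class, steps that start from one molecule, taken from two public data sets and computed anew, all share this pattern of bonds between the same elements.

The sorting looks at the changing bonds and at which of them share an atom, at nothing beyond in the molecule; the members hold up to 9 non-hydrogen atoms.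

What is the starting molecule? It is a saturated ring of three carbons and one oxygen, with O6 between C1 and C2 and with C7 bonded to both C1 and C2. C1 bears an amino group and one hydrogen. C7 bears a hydroxy group and one hydrogen. C2 is a methylene carbon, and O6 carries no substituent.

Which bonds are lost? C7-C2 breaks and C1-O6 breaks. These two bonds share no atom, and the one molecule becomes two.

What is new on the product side? C1-C7 rises to a double bond, and this bond carries the amino group on C1 and the hydroxy group on C7, on the same side as drawn in `N/C=C\O`. C2-O6 rises to a double bond, and C2 now bears its two hydrogens and O6 alone in `C=O`, formaldehyde.

B3LYP-D3(BJ)/def2-SVP, gas phase, for energies, geometries and harmonic frequencies alike; in this class one molecule passes through the saddle point, and both barriers count from the minimum at the reactant end of the path.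

The energy that vibrations keep at absolute zero, the zero-point energy, differs between starting point and saddle point: that difference is added to the electronic barrier.

-3.1 kcal/mol: that is the correction of this step, whose barrier is 38.5 kcal/mol in electronic energy and 35.4 kcal/mol with zero-point energy.

Counted over 90 of the class's steps, the correction has a median of -3.1 kcal/mol; the middle four fifths reach from -4.0 kcal/mol to -2.4 kcal/mol; the step told here lies inside that range.

The rule to carry over: electronic barrier less 3.1 kcal/mol gives the barrier with zero-point energy, within 0.9 kcal/mol for at least four in five counted steps.

38.5 kcal/mol less 3.1 kcal/mol leaves 35.4 kcal/mol; computed: 35.4 kcal/mol; the gap, 0.0 kcal/mol, lies inside the margin.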